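Groups first. In `Clc1ccc([C:7]#[N+:1][S-:4])cc1`, para-chlorobenzonitrile sulfide, C7 carries a para-chlorophenyl ring, and this is the one substituent on the chain C7, N1, S4. N1 sits in the middle of that chain and S4 ends it. C7 is triple-bonded to N1, N1 carries the formal positive charge, and S4 carries the formal negative charge. The chlorine stands on the aryl ring, para to the ring carbon joined to C7.

The partner, `CC[C:2]#[CH:9]`, is ethylacetylene. C2 and C9 are its two alkyne carbons: C2 carries the ethyl group and C9 carries one hydrogen, so C9 is the terminal end.

Two new bonds join the ends of the chain to the alkyne. C7-C9 forms, linking the aryl-bearing carbon to the hydrogen-bearing alkyne carbon, and S4-C2 forms, linking the sulfur to the ethyl-bearing alkyne carbon. C7-N1, drawn as a triple bond in the reactant, is a ring bond in the product, and C9-C2, the alkyne triple bond, becomes a ring bond as well.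

The product, `CC[c:2]1[s:4][n:1][c:7](-c2ccc(Cl)cc2)[cH:9]1`, is an isothiazole. Its ring has five atoms: one sulfur, one nitrogen and three carbons. Going round, the ring runs S4, N1, C7, C9, C2 and back to S4. Every group stays on its original atom: the para-chlorophenyl ring on C7, next to N1; the ethyl group on C2, next to S4; the hydrogen on C9, between C7 and C2. N1 and S4 remain bonded to each other, and neither carries a substituent or, as drawn, a formal charge.

This reaction's class has a card, which rests on 41 reactions of our own computing; each is, as drawn, a 1,3-dipolar cycloaddition of a nitrile sulfide to an alkyne, and has a path that joins its two ends; all of them are computed here along the path that bonds the substituted carbon of the alkyne to the sulfur end of the dipole, and pair a nitrile sulfide with a terminal alkyne. Energies are electronic energies at ωB97M-V/def2-TZVP//B3LYP-D3(BJ)/def2-SVP in the gas phase; a barrier counts from the separated molecules. The card's barriers have a median of 8.4 kcal/mol; eight of ten lie between 5.6 kcal/mol and 11.5 kcal/mol. As an estimate for a member left out, the median of the others has a mean absolute error of 1.9 kcal/mol; for 44% of the members it lies within two kcal/mol. This reaction's own estimate, made without it, is 8.4 kcal/mol. Its calculated barrier is 11.2 kcal/mol. Among the card's barriers this one lies inside the span that holds eight of ten. The estimate is 2.8 kcal/mol too low; this miss is larger than the card's mean error, 1.9 kcal/mol. At the saddle point, for C7-C9 eight of ten of the card's reactions have 2.16 Å to 2.36 Å, the card estimates 2.24 Å, and the calculation gives 2.26 Å; for S4-C2 eight of ten of the card's reactions have 2.71 Å to 3.32 Å, the card estimates 2.85 Å, and the calculation gives 2.82 Å. By how far its bonds have changed, this is an early transition state.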